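Reading the groups off the drawing, on and next to the reacting atoms: `C[SiH:1](C)[CH2:6]/[CH:5]=[CH:4]/c1cccc([N+](=O)[O-])c1>>C[SiH:1](C)[C@H:4](c1cccc([N+](=O)[O-])c1)[CH:5]=[CH2:6]`. The step drawn here, read from left to right, is a 1,3-silyl shift of an allylsilane. Start at silicon: Si1 carries two methyl groups and one hydrogen, and its fourth substituent is the methylene carbon C6. Next along the chain sits C5, a carbon with one hydrogen, joined to C6 by a single bond and to C4 by a double bond. C4 also has one hydrogen, and its other substituent is an aryl ring with a nitro group at the meta position. Across the C5-C4 double bond, C6 and the aryl ring are trans as drawn. So the reactant is an allylsilane with silicon on the methylene end of the chain and the nitroaryl ring on the other alkene carbon. The nitrogen of the nitro group carries a formal positive charge, one of its oxygens carries a formal negative charge, and the molecule is neutral overall.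

One bond forms, one breaks, and two change order. The new bond is Si1-C4, and Si1-C6 breaks. C6-C5 rises to a double bond, and C5-C4 drops to a single bond. Silicon keeps both methyl groups and its hydrogen, and it has four substituents on each side of the arrow. The aryl ring stays bonded to C4, and the two molecules are isomers. What is new in the product is silicon on C4, now a stereocentre as drawn, and a terminal alkene with C6 as its methylene end.

Electronic energies in the gas phase, barriers from the reactant at its lowest located minimum; both levels on geometries from B3LYP-D3(BJ)/def2-SVP. Between M06-2X/def2-TZVP and ωB97M-V/def2-TZVP this step's barrier moves by +1.8 kcal/mol: from 45.0 kcal/mol to 46.8 kcal/mol. In its class, 138 steps computed alike, the same change comes to +1.5 kcal/mol in the median and to between +1.1 kcal/mol and +2.0 kcal/mol in eight of ten: this step lies inside that span. In eight of ten or more of these steps the class's median, added to the barrier at M06-2X/def2-TZVP, gave the barrier at ωB97M-V/def2-TZVP to within 0.5 kcal/mol: on a next step of the class computed alike allow for that much. For this step too the sum came within the allowance: 46.5 kcal/mol, 0.3 kcal/mol from its barrier at ωB97M-V/def2-TZVP; with nothing added the two barriers lie 1.8 kcal/mol apart; this step is itself among the 138 steps counted.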